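`COC(=O)[C:7](C(C)=O)=[N+:3]=[N-:2].FC(F)(F)[C:9]#[CH:5]`

Two carbonyl groups, a methyl ester and an acetyl group, sit on C7 of the diazo compound, and a trifluoromethyl group sits on C9 of the alkyne: `COC(=O)[C:7](C(C)=O)=[N+:3]=[N-:2].FC(F)(F)[C:9]#[CH:5]>>COC(=O)[C@@:7]1(C(C)=O)[N:3]=[N:2][CH:5]=[C:9]1C(F)(F)F`. The step drawn here, read from left to right, is a 1,3-dipolar cycloaddition of a diazo compound to an alkyne. What are you looking at on the left? One molecule, `COC(=O)[C:7](=[N+:3]=[N-:2])C(C)=O`, is a diazo compound whose carbon C7 carries those two carbonyl groups. From C7 the chain runs on to N3 and then to the terminal N2, and as drawn N3 bears a formal positive charge and N2 a formal negative one. The other molecule, `[CH:5]#[C:9]C(F)(F)F`, is an alkyne of three carbons. Its triple bond joins C9 to C5: C9 bears the trifluoromethyl group, and C5 is the terminal carbon with one hydrogen. Which atoms meet? Two bonds form, and you can read both off the labels. C7-C9 forms between the diazo carbon and the substituted alkyne carbon, and N2-C5 forms between the terminal nitrogen and the terminal alkyne carbon. C9-C5 drops from a triple to a double bond. And what is new in `COC(=O)[C@@:7]1(C(C)=O)[N:3]=[N:2][CH:5]=[C:9]1C(F)(F)F`? You now have a five-membered ring of C7, N3, N2, C5 and C9, neutral as drawn, with a double bond between N3 and N2 and another between C5 and C9. C7 is now a saturated ring carbon with four single bonds: it holds the ester group and the acetyl group, and its new partner C9 keeps the trifluoromethyl group, while C5 keeps its hydrogen and now bears N2. Both barriers are electronic energies in the gas phase, counted from the separated molecules, on geometries from B3LYP-D3(BJ)/def2-SVP. This step's barrier reads 15.3 kcal/mol at B3LYP-D3(BJ)/def2-SVP and 21.5 kcal/mol at ωB97M-V/def2-TZVP, a move by +6.2 kcal/mol. The class's own record, 226 steps computed alike: a median move of +3.7 kcal/mol, eight of ten from +2.8 kcal/mol to +6.4 kcal/mol: this step lies inside that span. The barrier at B3LYP-D3(BJ)/def2-SVP with the class's median added came within 2.7 kcal/mol of the barrier at ωB97M-V/def2-TZVP in eight of ten or more of these steps: allow for as much on a next step of the class. For this step too the sum came within the allowance: 19.0 kcal/mol, 2.5 kcal/mol from its barrier at ωB97M-V/def2-TZVP.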